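How high is the barrier of the step `CC(=O)[CH:5]=[N+:8]=[N-:9].C/[CH:3]=[CH:1]/C1OCCO1>>CC(=O)[C@H:5]1[N:8]=[N:9][C@@H:3](C)[C@@H:1]1C1OCCO1`, and on what does that number depend?

C5 carries an acetyl group and a hydrogen and is bonded to N8, which bears a formal positive charge, while N9 at the end of the chain bears a formal negative charge. In the alkene, C1 carries a cyclic acetal group and C3 a methyl group, and these two groups stand trans across C1-C3. The bonds C5-C1 and N9-C3 form, and a ring of five atoms closes. C5-N8 drops to a single bond and C1-C3 drops to a single bond. As drawn, from left to right, this step is a 1,3-dipolar cycloaddition of a diazo compound to an alkene.

The forecaster reasoned that the acetyl group on C5 would pull electron density out of the diazo unit and leave it less nucleophilic. The forecaster argued that the alkene would offer no activating group of its own. It reasoned that the substituents on C1 and C3 would get in the way of the approach. It thought that the s-trans acetyl group would stay conjugated with the diazo unit and would stabilize the reactant. The forecaster concluded that these features should slow the step and raise its barrier. The forecaster reasoned that trading two pi bonds for two new single bonds would release much energy. It expected the lost acyl conjugation and the pressure among substituents on the new ring to temper that release.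

Unless something else is named, barriers are counted from the separated molecules and given in electronic energy, in the gas phase, at ωB97M-V/def2-TZVP//B3LYP-D3(BJ)/def2-SVP. The saddle point stands at a barrier of 18.9 kcal/mol above the separated molecules, in electronic energy at ωB97M-V/def2-TZVP//B3LYP-D3(BJ)/def2-SVP in the gas phase. The blind forecast of 24.0 kcal/mol for the barrier in electronic energy above the separated molecules at ωB97M-V/def2-TZVP//B3LYP-D3(BJ)/def2-SVP in the gas phase was 5.1 kcal/mol too high.

The kind of energy comes next. Zero-point energy gives a barrier of 20.2 kcal/mol above the separated molecules, in electronic energy with zero-point energy at ωB97M-V/def2-TZVP//B3LYP-D3(BJ)/def2-SVP in the gas phase. The enthalpy of activation is the heat content of the saddle point minus that of the starting point, with vibrational and thermal energy included. Its value here is a barrier of 19.7 kcal/mol above the separated molecules, in enthalpy at ωB97M-V/def2-TZVP//B3LYP-D3(BJ)/def2-SVP in the gas phase. Free energy brings a barrier of 33.1 kcal/mol above the separated molecules, in free energy (harmonic, 1 atm) at ωB97M-V/def2-TZVP//B3LYP-D3(BJ)/def2-SVP in the gas phase. Another treatment of the low modes leaves a barrier of 34.0 kcal/mol above the separated molecules, in free energy (low modes after Grimme, 1 atm) at ωB97M-V/def2-TZVP//B3LYP-D3(BJ)/def2-SVP in the gas phase. A change of standard state gives a barrier of 31.2 kcal/mol above the separated molecules, in free energy (harmonic, 1 M) at ωB97M-V/def2-TZVP//B3LYP-D3(BJ)/def2-SVP in the gas phase. With both changes the count stands at a barrier of 32.1 kcal/mol above the separated molecules, in free energy (low modes after Grimme, 1 M) at ωB97M-V/def2-TZVP//B3LYP-D3(BJ)/def2-SVP in the gas phase.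

Every value so far starts from the separated molecules. The partners also form a complex, and from that minimum the count reaches a barrier of 26.4 kcal/mol above the complex of the two partners, in electronic energy at ωB97M-V/def2-TZVP//B3LYP-D3(BJ)/def2-SVP in the gas phase. The same zero in free energy yields a barrier of 29.0 kcal/mol above the complex of the two partners, in free energy (harmonic, 1 M) at ωB97M-V/def2-TZVP//B3LYP-D3(BJ)/def2-SVP in the gas phase. Counted from the complex of the two partners the barrier in electronic energy at B3LYP-D3(BJ)/def2-SVP in the gas phase is 11.1 kcal/mol higher than counted from the separated molecules. The depth of the complex is no sharp number here: in a double-zeta basis close partners borrow each other's basis functions, and that lowers both the complex and the transition state by a few kcal/mol against the separated molecules.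

The step has a reaction energy that comes to -37.2 kcal/mol between the separate, relaxed molecules of the two sides, in electronic energy at ωB97M-V/def2-TZVP//B3LYP-D3(BJ)/def2-SVP in the gas phase. The blind forecast of -30.0 kcal/mol for the reaction energy in electronic energy between the separate, relaxed molecules of the two sides at ωB97M-V/def2-TZVP//B3LYP-D3(BJ)/def2-SVP in the gas phase was 7.2 kcal/mol too high. The path shows a reaction energy that comes to -29.1 kcal/mol between the minima at the two ends of the path, in electronic energy at ωB97M-V/def2-TZVP//B3LYP-D3(BJ)/def2-SVP in the gas phase. The calculation also gives a reaction energy that comes to -20.0 kcal/mol between the minima at the two ends of the path, in electronic energy at B3LYP-D3(BJ)/def2-SVP in the gas phase.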